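`CC/N=[C:7](\[OH:5])[CH2:1]C`

C1-H5 has to form, and O5-H5 and C1-C7 have to break, as labelled in this drawing: `CC/N=[C:7](\[OH:5])[CH2:1]C>>C[CH3:1].CCN=[C:7]=[O:5]`. The class of this step gathers steps that start from one molecule, drawn from two public data sets and recomputed at one level, in each of which, as here, a carbon-hydrogen bond forms, a carbon-carbon bond breaks, a hydrogen-oxygen bond breaks and a carbon-oxygen single bond becomes a double bond. The class takes in which changing bonds share an atom and leaves out all else in a structure; in size the members go up to 10 non-hydrogen atoms. The starting molecule is an imidic acid, the hydroxyl tautomer of an amide. C7 carries the hydroxyl group, a double bond to nitrogen and C1. Nitrogen carries an ethyl group. C1 is the methylene carbon of a second ethyl group, so it bears two hydrogens and a methyl group besides its link to C7. O5 bears H5 and C7. C1-H5 forms, O5-H5 breaks and C1-C7 breaks, all in the same step, and C7-O5 rises to a double bond. One molecule goes in and two come out. At the saddle point the reacting atoms form a ring of four atoms: C1, C7, O5 and H5. The products are ethyl isocyanate, in which C7 bears double bonds to nitrogen and to O5, and ethane, in which C1 now bears three hydrogens and the methyl group. B3LYP-D3(BJ)/def2-SVP, gas phase, for energies, geometries and harmonic frequencies alike; in this class one molecule passes through the saddle point, and both barriers count from the minimum at the reactant end of the path. A barrier with zero-point energy is the electronic barrier plus the change in the energy that vibrations retain at absolute zero. This step's barrier: 78.2 kcal/mol in electronic energy, 73.3 kcal/mol with zero-point energy; the correction is -4.9 kcal/mol. Four in five of 191 counted steps of the class show a correction from -5.7 kcal/mol to -3.9 kcal/mol, median -4.9 kcal/mol; this step's correction lies inside that range. A margin of 1.0 kcal/mol around the electronic barrier less 4.9 kcal/mol took in at least four in five of these steps: keep it for a further step. For this step the median correction gives 73.3 kcal/mol, the computed barrier 73.3 kcal/mol: a gap of 0.0 kcal/mol, inside the margin.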